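`C[CH:3]=[C:7]=O.CN(C)c1ccc([CH:1]=[O:2])cc1`

I begin with what is drawn. The ketene `C[CH:3]=[C:7]=O` has a methyl group on C3 and an oxygen double-bonded to C7. Its partner is an aldehyde, and C1 is the aldehyde carbon, double-bonded to O2. The group on C1 is the one thing that varies. It is 4-(dimethylamino)phenyl in `CN(C)c1ccc([CH:1]=[O:2])cc1` and 4-fluorophenyl in `[O:2]=[CH:1]c1ccc(F)cc1`. The dimethylamino group and the fluorine each sit para to C1 on the ring. The change stands directly on a reacting atom. C1 takes a new bond.

I write the step out for the dimethylamino case: `C[CH:3]=[C:7]=O.CN(C)c1ccc([CH:1]=[O:2])cc1>>CN(C)c1ccc([C@@H:1]2[C@@H:3](C)[C:7](=O)[O:2]2)cc1`. C3-C1 forms. C7-O2 forms. C3-C7 drops to a single bond, and C1-O2 drops to a single bond. The product `C[C@H]1C(=O)O[C@@H]1c1ccc(N(C)C)cc1` holds a four-membered ring.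

Now the expectation from the structures. The forecaster pictured O2 reaching toward C7 as the main event. It expected positive charge to build on C1 and O2. The forecaster reasoned that the dimethylamino group would push electron density onto C1 and O2. That push should make O2 a better nucleophile and should stabilise the charge on C1. The forecaster thought a para fluorine would leave the aldehyde less nucleophilic. The forecaster expected the 4-(dimethylamino)phenyl member to have the lower barrier. It reasoned that the contrast between the two groups was large and acted directly on the reacting centre, and it expected a clear gap between the two barriers.

Unless something else is named, an energy here is an electronic energy at ωB97M-V/def2-TZVP on geometries from B3LYP-D3(BJ)/def2-SVP in the gas phase, and a barrier is counted from the separated molecules. The blind forecast that the 4-(dimethylamino)phenyl member would have the lower barrier holds: the barrier in electronic energy above the separated molecules at ωB97M-V/def2-TZVP//B3LYP-D3(BJ)/def2-SVP in the gas phase for the 4-fluorophenyl member, 22.1 kcal/mol, is higher than that for the 4-(dimethylamino)phenyl member, 20.0 kcal/mol. On the size of the separation, the blind forecast of 3.5 kcal/mol for the gap by which the 4-(dimethylamino)phenyl member would lie below the other, both barriers taken in electronic energy above the separated molecules at ωB97M-V/def2-TZVP//B3LYP-D3(BJ)/def2-SVP in the gas phase, came out 1.4 kcal/mol too large, which counts as a hit. I pin the effect down from one member to the other. In the calculation, the barrier in electronic energy above the separated molecules at ωB97M-V/def2-TZVP//B3LYP-D3(BJ)/def2-SVP in the gas phase of the 4-(dimethylamino)phenyl member lies 2.1 kcal/mol below that of the 4-fluorophenyl member.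

Next I look at each transition state. The bond orders are of Wiberg's kind, in the IAO basis, at B3LYP-D3(BJ)/def2-SVP. The group stands on C1. The bond to ask about now is C3-C1. The two members are about the same in the mean share of their change in bond order that the two forming bonds have made, the share of its change in bond order that C3-C1 has made and the synchronicity, all at the transition state. Then I turn to C7-O2, the new bond at O2, the atom next to C1. The share of its change in bond order that C7-O2 has made at the transition state of the 4-fluorophenyl member, 59%, is smaller than that at the transition state of the 4-(dimethylamino)phenyl member, 65%.

I compare the two new bonds within each member. At the transition state of the 4-(dimethylamino)phenyl member, C7-O2 is further along than C3-C1. C7-O2 is further along than C3-C1 at the transition state of the 4-fluorophenyl member. I place the saddle point on the path: the transition state is central in both members.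

Now I go to the end of the step. The reaction energy in electronic energy between the separate, relaxed molecules of the two sides at ωB97M-V/def2-TZVP//B3LYP-D3(BJ)/def2-SVP in the gas phase for the 4-fluorophenyl member, -30.9 kcal/mol, is lower than that for the 4-(dimethylamino)phenyl member, -29.2 kcal/mol.

I take one last look at the barriers. The barrier in electronic energy above the separated molecules at B3LYP-D3(BJ)/def2-SVP in the gas phase for the 4-fluorophenyl member, 15.4 kcal/mol, is higher than that for the 4-(dimethylamino)phenyl member, 13.2 kcal/mol.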